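`c1ccc([CH:5]=[N+:3]=[N-:6])cc1.FC(F)(F)C[C:2]#[CH:8]`

Question: how high is the barrier of the step below, and what does each level of theory give for it on one set of optimised structures?

The diazo carbon C5 carries a phenyl ring and one hydrogen, and it is joined to N3, which is joined in turn to the terminal nitrogen N6. In the alkyne, C8 is the terminal carbon and bears one hydrogen, while C2 bears a methylene group that leads on to the trifluoromethyl group. The reaction as drawn is `c1ccc([CH:5]=[N+:3]=[N-:6])cc1.FC(F)(F)C[C:2]#[CH:8]>>FC(F)(F)C[C:2]1=[CH:8][N:6]=[N:3][C@@H:5]1c1ccccc1`. The step drawn here, read from left to right, is a 1,3-dipolar cycloaddition of a diazo compound to an alkyne. Two bonds form, C5-C2 and N6-C8, and the drawn product has a five-membered ring of C2, C8, N6, N3 and C5. C5-N3 drops to a single bond, and C2-C8 drops from a triple to a double bond.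

At the saddle point the reacting atoms form a ring of five atoms. This saddle point and the minima on both sides were optimised at B3LYP-D3(BJ)/def2-SVP, and every other level named here is a single point on those structures. How high is the barrier, what is the reaction energy, and what does each further level give for them?

Unless something else is named, barriers are counted from the separated molecules and given in electronic energy, in the gas phase, at B3LYP-D3(BJ)/def2-SVP. The step has a barrier of 10.1 kcal/mol above the separated molecules, in electronic energy at B3LYP-D3(BJ)/def2-SVP in the gas phase. For the overall change the calculation has a reaction energy of -51.9 kcal/mol between the separate, relaxed molecules of the two sides, in electronic energy at B3LYP-D3(BJ)/def2-SVP in the gas phase.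

The first single point has the same basis set and gives a barrier of 18.6 kcal/mol above the separated molecules, in electronic energy at B3LYP/def2-SVP//B3LYP-D3(BJ)/def2-SVP in the gas phase. Beside it stands a reaction energy of -43.8 kcal/mol between the separate, relaxed molecules of the two sides, in electronic energy at B3LYP/def2-SVP//B3LYP-D3(BJ)/def2-SVP in the gas phase. Going from B3LYP-D3(BJ)/def2-SVP to B3LYP/def2-SVP//B3LYP-D3(BJ)/def2-SVP, in electronic energy in the gas phase, raises the barrier, counted from the separated molecules, by 8.5 kcal/mol.

Now the basis set is what differs. Here the step has a barrier of 13.9 kcal/mol above the separated molecules, in electronic energy at B3LYP-D3(BJ)/def2-TZVP//B3LYP-D3(BJ)/def2-SVP in the gas phase. The overall change comes to a reaction energy of -45.9 kcal/mol between the separate, relaxed molecules of the two sides, in electronic energy at B3LYP-D3(BJ)/def2-TZVP//B3LYP-D3(BJ)/def2-SVP in the gas phase. Going from B3LYP-D3(BJ)/def2-SVP to B3LYP-D3(BJ)/def2-TZVP//B3LYP-D3(BJ)/def2-SVP, in electronic energy in the gas phase, raises the barrier, counted from the separated molecules, by 3.8 kcal/mol.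

Two other functionals on that basis set come next. The first of them yields a barrier of 12.9 kcal/mol above the separated molecules, in electronic energy at PBE0-D3(BJ)/def2-TZVP//B3LYP-D3(BJ)/def2-SVP in the gas phase, along with a reaction energy of -56.0 kcal/mol between the separate, relaxed molecules of the two sides, in electronic energy at PBE0-D3(BJ)/def2-TZVP//B3LYP-D3(BJ)/def2-SVP in the gas phase. Going from B3LYP-D3(BJ)/def2-SVP to PBE0-D3(BJ)/def2-TZVP//B3LYP-D3(BJ)/def2-SVP, in electronic energy in the gas phase, raises the barrier, counted from the separated molecules, by 2.8 kcal/mol. The second yields a barrier of 14.7 kcal/mol above the separated molecules, in electronic energy at ωB97M-V/def2-TZVP//B3LYP-D3(BJ)/def2-SVP in the gas phase, along with a reaction energy of -54.7 kcal/mol between the separate, relaxed molecules of the two sides, in electronic energy at ωB97M-V/def2-TZVP//B3LYP-D3(BJ)/def2-SVP in the gas phase. Going from B3LYP-D3(BJ)/def2-SVP to ωB97M-V/def2-TZVP//B3LYP-D3(BJ)/def2-SVP, in electronic energy in the gas phase, raises the barrier, counted from the separated molecules, by 4.6 kcal/mol.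

One level remains, with a functional and a basis set of its own. It assigns the step a barrier of 12.4 kcal/mol above the separated molecules, in electronic energy at M06-2X/6-31G(d)//B3LYP-D3(BJ)/def2-SVP in the gas phase, along with a reaction energy of -57.4 kcal/mol between the separate, relaxed molecules of the two sides, in electronic energy at M06-2X/6-31G(d)//B3LYP-D3(BJ)/def2-SVP in the gas phase. Going from B3LYP-D3(BJ)/def2-SVP to M06-2X/6-31G(d)//B3LYP-D3(BJ)/def2-SVP, in electronic energy in the gas phase, raises the barrier, counted from the separated molecules, by 2.3 kcal/mol.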